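Where between reactant and product does the transition state of this step lie? The reaction as drawn: `C[C:6]([CH3:9])=[C:1](C)[N-:4][N+:10]#[C:3]c1ccc(Cl)cc1>>C[C:6](=[CH2:9])/[C:1](C)=[N:4]\[N:10]=[CH:3]\c1ccc(Cl)cc1`. As drawn, from left to right, this step is a [1,6] shift of hydrogen from a methyl group, cis to the dipole on the far carbon of the vinyl group, to the nitrile carbon of an N-vinyl nitrile imine, giving an azine. This shift is one of two rival steps of this nitrile imine, and this calculation does not show it to beat the other, ring closure to a 4H-pyrazole.

Reading the drawing, left side. H9 sits on C9, a methyl carbon attached to C6. C6 also carries a second methyl group and is double-bonded to C1. C1 holds another methyl group and N4. N4 has the formal minus charge and is joined to N10, which has the formal plus charge and a triple bond to C3. C3 carries the benzene ring with the chlorine on it.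

Right side: the former H9 sits on C3. One bond forms, H9-C3, and one breaks, H9-C9. The chain between them is redrawn: C9-C6 rises to a double bond, C1-N4 rises to a double bond, C6-C1 drops to a single bond, and N10-C3 goes from triple to double. Both formal charges are gone. N4-N10 is drawn single on both sides.

Open points. How far has H9 moved from C9 towards C3 at the saddle point? Has one of these two bonds come further than the other? What charge does H9 carry on the way across? What is the chain doing at that point? How high is the climb, and where does the step end?

Lengths, for reference: the two ends of the path have an H9-C9 distance of 1.11 Å at the reactant end of the path and an H9-C3 distance of 1.10 Å at the product end of the path. The optimised saddle point has 1.41 Å for H9-C3 and 1.32 Å for H9-C9 at the transition state.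

The bond orders are of Wiberg's kind, in the IAO basis and the charges are IAO charges, at B3LYP-D3(BJ)/def2-SVP. The shared hydrogen shows an H9-C3 bond order of 0.40 at the transition state and an H9-C9 bond order of 0.52. H9-C3 has covered 43% of the way to its product bond order, and H9-C9 has covered 45% of the way to its product bond order. H9-C9 and H9-C3 are about equally far along at the transition state. On average the two forming and breaking bonds stand at 44% of their change in bond order at the transition state, and this is a central transition state.

On the charge question, H9 has 0.13 e on H9 at the reactant end of the path and 0.12 e on H9 at the transition state. The carbon it reaches has -0.06 e on C3 at the reactant end of the path and -0.01 e on C3 at the transition state.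

Back to the chain: the saddle point has a C9-C6 bond order of 1.27, a C6-C1 bond order of 1.46 and a C1-N4 bond order of 1.29. At the nitrogen end it has an N4-N10 bond order of 1.39 and an N10-C3 bond order of 1.90. Along the path the bonds change in one stage.

Now the energy. The setting, unless another is named: enthalpy, M06-2X/def2-TZVP//B3LYP-D3(BJ)/def2-SVP, the gas phase, with a barrier measured from the minimum at the reactant end of the path. The calculation gives a barrier of 19.5 kcal/mol in enthalpy above the minimum at the reactant end of the path at M06-2X/def2-TZVP//B3LYP-D3(BJ)/def2-SVP in the gas phase. The step closes with a -28.0 kcal/mol reaction energy in enthalpy between the minima at the two ends of the path at M06-2X/def2-TZVP//B3LYP-D3(BJ)/def2-SVP in the gas phase.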